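The trifluoromethyl member is `O=c1o[cH:3][c:7](C(F)(F)F)[cH:1][cH:9]1.c1csc([C:4]#[CH:6])c1>>O=C1O[C@H:3]2[C:7](C(F)(F)F)=[CH:1][C@@H:9]1[C:4](c1cccs1)=[CH:6]2`, and the fluoro member is `O=c1o[cH:3][c:7](F)[cH:1][cH:9]1.c1csc([C:4]#[CH:6])c1>>O=C1O[C@@H:3]2[C:7](F)=[CH:1][C@H:9]1[C:4](c1cccs1)=[CH:6]2`.

The two reactions shown share their class: either one, taken from left to right as drawn, is a Diels-Alder reaction of a 2-pyrone with an alkyne.

The trifluoromethyl member and the fluoro member share one left-hand molecule, the alkyne, which carries a thiophene ring on C4 and a hydrogen on C6. Beside it stands a six-membered pyrone ring, with a different group in each member. Going round that ring from the ring oxygen, the atoms are C3, C7, C1, C9 and the carbonyl carbon, and the drawing places double bonds at C3-C7 and C9-C1. The right-hand side of each reaction is one bridged molecule, in which C3 and C9 are linked in three ways: through the ring oxygen and the carbonyl carbon, through C7 and C1, and through C6 and C4. Two bonds are new on the right-hand side, C9-C4 and C3-C6. No pair of bonded atoms on the left-hand side comes apart, but C3-C7 and C9-C1 each drop to a single bond, C1-C7 rises to a double bond, and the triple bond C4-C6 becomes a double bond. The one group that is changed is the trifluoromethyl group of the one member, which is a fluorine atom in the fluoro member. On both sides it stands on C7, an atom that forms neither new bond but has its bonds to C1 and C3 changed. C7 is next to C3, one end of the new bond C3-C6, and lies two bonds from C9, through C1.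

Lower means more negative or less positive, and a lower member is named only where the two differ by more than 1.0 kcal/mol; one definition serves both members: right-hand side less left-hand side, taken between the separate, relaxed molecules of the two sides; only the level changes; the reaction energies stay electronic and in the gas phase; the same structures, those optimised at B3LYP-D3(BJ)/def2-SVP, are used at both levels.

The reaction energies at B3LYP-D3(BJ)/def2-SVP are -39.0 kcal/mol (the trifluoromethyl member) and -41.2 kcal/mol (the fluoro member); the two differ by 2.2 kcal/mol, with the fluoro member the lower.

The trifluoromethyl member's reaction energy at ωB97M-V/def2-TZVP amounts to -40.6 kcal/mol, the fluoro member's to -43.3 kcal/mol: the fluoro member is lower in reaction energy by 2.7 kcal/mol.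

Run the fluoro member's reaction forwards and the trifluoromethyl member's backwards, on paper: the energy of that exchange is the fluoro member's reaction energy less the trifluoromethyl member's.

Putting ωB97M-V/def2-TZVP in place of B3LYP-D3(BJ)/def2-SVP shifts the trifluoromethyl member's reaction energy by -1.6 kcal/mol and the fluoro member's by -2.1 kcal/mol; the difference reads -2.2 kcal/mol at B3LYP-D3(BJ)/def2-SVP and -2.7 kcal/mol at ωB97M-V/def2-TZVP and so changes by 0.5 kcal/mol.

The count for this class covers 550 pairs built from 320 reactions: signs aside, the median is 2.0 kcal/mol for a reaction energy's shift and 0.4 kcal/mol for a difference's change, and 0.9 kcal/mol bounds the change in eight pairs out of ten; for the 430 pairs that can be ranked at B3LYP-D3(BJ)/def2-SVP, the ranking at ωB97M-V/def2-TZVP is the same in 405, reversed in none and too close to call in 25; this pair is one of the pairs counted for the class.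

Given a further pair from this class, take the difference at ωB97M-V/def2-TZVP to be its value at B3LYP-D3(BJ)/def2-SVP: within 0.9 kcal/mol of that value eight times out of ten; the ranking is kept in 405 of 430 ranked pairs; for a single reaction energy the median shift is 2.0 kcal/mol: at least twice a difference's 0.4 kcal/mol; the accuracy of either level is not what these counts test.

Carried over unchanged, this pair's difference would be off by 0.5 kcal/mol, within the 0.9 kcal/mol allowed; the ranking is the same both times: the fluoro member lies lower at B3LYP-D3(BJ)/def2-SVP and at ωB97M-V/def2-TZVP.

How often such an estimate holds was counted on some computed cases of the class; for further cases it may hold less often.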